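`N#Cc1cccc([C:6]2=[CH:2][CH2:9][C:5](=[O:1])[CH2:7]2)c1`

Two bonds have to break in this step, C9-C5 and C7-C5, and both of them tie the carbonyl carbon C5 into the five-membered ring of `N#Cc1cccc([C:6]2=[CH:2][CH2:9][C:5](=[O:1])[CH2:7]2)c1`. No new bond appears between atoms previously apart; the other changes are changes of bond order. C9-C2 rises to a double bond, C6-C7 rises to a double bond, and C2-C6 drops to a single bond. The double bond C5-O1 becomes the triple bond of carbon monoxide, `[C-]#[O+]`. What stays behind is the diene `[CH2:9]=[CH:2][C:6](=[CH2:7])c1cccc(C#N)c1`, with the aryl ring and its cyano group still attached to C6.

The saddle point of this step and the minima on both sides were optimised at B3LYP-D3(BJ)/def2-SVP; every other level named below is a single point on those geometries. Two questions stand open. How high is the barrier to losing carbon monoxide from this ring, and how large is the reaction energy? And how far do these numbers differ from level to level?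

Barriers are counted from the reactant at its lowest located minimum; unless something else is named they are given in electronic energy, in the gas phase, at B3LYP-D3(BJ)/def2-SVP. For the optimised structures, the calculation gives a barrier in electronic energy above the reactant at its lowest located minimum at B3LYP-D3(BJ)/def2-SVP in the gas phase that comes to 54.4 kcal/mol. Between the ring ketone and its two products it finds a 31.7 kcal/mol reaction energy in electronic energy between the separate, relaxed molecules of the two sides at B3LYP-D3(BJ)/def2-SVP in the gas phase.

The next level to take carries another basis set. The single point there yields a barrier in electronic energy above the reactant at its lowest located minimum at B3LYP-D3(BJ)/6-31G(d)//B3LYP-D3(BJ)/def2-SVP in the gas phase that comes to 52.4 kcal/mol. For the two sides of the reaction, the same single point yields a 31.2 kcal/mol reaction energy in electronic energy between the separate, relaxed molecules of the two sides at B3LYP-D3(BJ)/6-31G(d)//B3LYP-D3(BJ)/def2-SVP in the gas phase. Set against B3LYP-D3(BJ)/def2-SVP, B3LYP-D3(BJ)/6-31G(d)//B3LYP-D3(BJ)/def2-SVP lowers the barrier, counted from the reactant at its lowest located minimum, by 2.0 kcal/mol, both in electronic energy in the gas phase.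

The basis set of the geometries returns with a second functional. On those structures the computed result is a barrier in electronic energy above the reactant at its lowest located minimum at ωB97X-D/def2-SVP//B3LYP-D3(BJ)/def2-SVP in the gas phase that comes to 62.5 kcal/mol. The two sides of the reaction are then separated by a 35.5 kcal/mol reaction energy in electronic energy between the separate, relaxed molecules of the two sides at ωB97X-D/def2-SVP//B3LYP-D3(BJ)/def2-SVP in the gas phase. Set against B3LYP-D3(BJ)/def2-SVP, ωB97X-D/def2-SVP//B3LYP-D3(BJ)/def2-SVP raises the barrier, counted from the reactant at its lowest located minimum, by 8.1 kcal/mol, both in electronic energy in the gas phase. Outside that comparison, ωB97M-V/def2-TZVP, which benchmarks usually find more accurate, gives this step a barrier of 55.9 kcal/mol and a reaction energy of +25.8 kcal/mol on the same geometries.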